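`CS[C:2](=[S:1])[O:9][C:5]1(C#N)CCCC[CH2:8]1`

C5 is a carbon of a six-membered ring. It carries the cyano group and O9, and O9 is bonded to C2, which bears S1 as a double-bonded sulfur and a methylthio group. C8, the ring neighbour of C5, bears H8. The step as drawn is `CS[C:2](=[S:1])[O:9][C:5]1(C#N)CCCC[CH2:8]1>>CS[C:2]([SH:1])=[O:9].N#C[C:5]1=[CH:8]CCCC1`. As drawn, from left to right, this step is a Chugaev elimination. S1 takes up H8: the H8-S1 bond forms, while the H8-C8 and C5-O9 bonds break. C8-C5 rises to a double bond, O9-C2 rises to a double bond and C2-S1 drops to a single bond. At the transition state the reacting atoms S1, C2, O9, C5, C8 and H8 form a ring of six atoms.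

The forecaster reasoned that the cyano group on the substituted carbon C5 would weaken the C5-O9 bond and make its cleavage cheaper. The forecaster expected conjugation of the new double bond with the cyano group to stabilise the transition state. The forecaster judged the conformational cost of the ring to be small. The forecaster concluded that the barrier should therefore sit below that of a simple secondary analogue. The forecaster reasoned that the much stronger carbonyl of the product should repay the loss of the double bond between C2 and S1. The forecaster assumed that a sulfur-hydrogen bond and a conjugated carbon-carbon double bond should make good the single bonds given up. The forecaster inferred that the step should be downhill in electronic energy.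

What follows is electronic energy at ωB97M-V/def2-TZVP on geometries from B3LYP-D3(BJ)/def2-SVP in the gas phase, with each barrier counted from the reactant at its lowest located minimum, wherever nothing else is named. The saddle point presents a barrier of 38.4 kcal/mol at ωB97M-V/def2-TZVP//B3LYP-D3(BJ)/def2-SVP in the gas phase, in electronic energy, above the reactant at its lowest located minimum. The blind forecast of 33.0 kcal/mol for the barrier in electronic energy above the reactant at its lowest located minimum at ωB97M-V/def2-TZVP//B3LYP-D3(BJ)/def2-SVP in the gas phase proved 5.4 kcal/mol too low. Next comes a barrier of 35.3 kcal/mol at ωB97M-V/def2-TZVP//B3LYP-D3(BJ)/def2-SVP in the gas phase, in electronic energy with zero-point energy, above the reactant at its lowest located minimum. The enthalpy of activation is the enthalpy of the transition state minus that of the reactant. For that quantity the calculation has a barrier of 35.4 kcal/mol at ωB97M-V/def2-TZVP//B3LYP-D3(BJ)/def2-SVP in the gas phase, in enthalpy, above the reactant at its lowest located minimum. Then comes a barrier of 34.4 kcal/mol at ωB97M-V/def2-TZVP//B3LYP-D3(BJ)/def2-SVP in the gas phase, in free energy (harmonic, 1 atm), above the reactant at its lowest located minimum. A different treatment of the low modes gives a barrier of 34.8 kcal/mol at ωB97M-V/def2-TZVP//B3LYP-D3(BJ)/def2-SVP in the gas phase, in free energy (low modes after Grimme, 1 atm), above the reactant at its lowest located minimum. Passing to the other standard state gives a barrier of 34.4 kcal/mol at ωB97M-V/def2-TZVP//B3LYP-D3(BJ)/def2-SVP in the gas phase, in free energy (harmonic, 1 M), above the reactant at its lowest located minimum and a barrier of 34.8 kcal/mol at ωB97M-V/def2-TZVP//B3LYP-D3(BJ)/def2-SVP in the gas phase, in free energy (low modes after Grimme, 1 M), above the reactant at its lowest located minimum.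

Now the level of theory, on unchanged geometries. With the saddle point and the minima on both sides kept as optimised at B3LYP-D3(BJ)/def2-SVP, the barrier in electronic energy above the reactant at its lowest located minimum in the gas phase comes to 29.5 kcal/mol at B3LYP-D3(BJ)/def2-SVP, 27.9 kcal/mol at B3LYP-D3(BJ)/def2-TZVP, 34.9 kcal/mol at ωB97X-D/6-311+G(d,p) and 38.4 kcal/mol at ωB97M-V/def2-TZVP. Taken against the geometry's own level, in electronic energy in the gas phase, the change from B3LYP-D3(BJ)/def2-SVP to B3LYP-D3(BJ)/def2-TZVP//B3LYP-D3(BJ)/def2-SVP lowers the barrier, counted from the reactant at its lowest located minimum, by 1.6 kcal/mol. In the same comparison, in electronic energy in the gas phase, the change from B3LYP-D3(BJ)/def2-SVP to ωB97X-D/6-311+G(d,p)//B3LYP-D3(BJ)/def2-SVP raises the barrier, counted from the reactant at its lowest located minimum, by 5.4 kcal/mol.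

The path has a -6.2 kcal/mol reaction energy at B3LYP-D3(BJ)/def2-SVP in the gas phase, in electronic energy, between the minima at the two ends of the path. The path also has a -3.8 kcal/mol reaction energy at ωB97M-V/def2-TZVP//B3LYP-D3(BJ)/def2-SVP in the gas phase, in electronic energy, between the minima at the two ends of the path. The two sides have a 2.8 kcal/mol reaction energy at ωB97M-V/def2-TZVP//B3LYP-D3(BJ)/def2-SVP in the gas phase, in electronic energy, between the separate, relaxed molecules of the two sides. The blind forecast of -10.0 kcal/mol for the reaction energy in electronic energy between the separate, relaxed molecules of the two sides at ωB97M-V/def2-TZVP//B3LYP-D3(BJ)/def2-SVP in the gas phase proved 12.8 kcal/mol too low.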